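A: The drawn step: `[Pd+:6](<-[OH:3][B-:1]([c:2]1ccc(cc1)F)(O)O)(<-[P:5](C(C)C)(C(C)C)C(C)C)[c:4]1c(n(c(=O)c(NC(C2CCCCCC2)=O)c1)Cc1ccc(F)cc1)C>>[Pd:6](<-[OH:3][B:1](O)O)([c:4]1cc(c(=O)n(Cc2ccc(cc2)F)c1C)NC(=O)C1CCCCCC1)(<-[P:5](C(C)C)(C(C)C)C(C)C)[c:2]1ccc(F)cc1` Walk it from the fluorine end to the metal.

B: The fluorine sits on a benzene ring, and across that ring lies C2. At the start C2 is bound to B1 and already reaches the fourth site on Pd6. B1 also holds O3 and two further hydroxyl groups, and O3 gives both its electrons to Pd6. Pd6 also holds C4 of a pyridone ring, which carries a methyl group, a cycloheptanecarbonyl amino group and a fluorobenzyl group on its nitrogen. P5 belongs to triisopropylphosphine.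

A: What happens here?

B: As drawn, the step is a transmetalation from a bound boronate. C2 leaves B1 for Pd6. This is one step of the cycle, from a complex treated as already formed.

A: Where do the numbers come from?

B: The energies and geometries were obtained with the neural network potential OrbMol v2.

A: A forecaster saw the drawing alone. The forecaster read the path as well organised, with no ligand needing to leave and the ring of Pd6, O3, B1 and C2 already in place. It reasoned that the electron-rich borate beside the cationic metal had already weakened C2-B1, while the para fluorine and the bulky isopropyl groups stood against a vanishing barrier, leaving a modest climb. It placed the saddle early to central, with the palladium and C2 already near their final distance and C2-B1 only somewhat stretched. It judged the end clearly downhill, as the charge separation disappeared, a strong metal-aryl bond formed and neutral boric acid stayed weakly held through O3. It allowed that O3 sat opposite the strong donor C4 and that the aryl opposite the phosphine was somewhat strained, yet this did not change its call.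

B: And the calculation on the forming bond?

A: In the first minimum Pd6-C2 is 2.34 Å, at the transition state 2.14 Å, in the second minimum 2.04 Å. On the forming bond at the transition state the forecaster said 2.22 Å, which is 0.08 Å too long.

B: The breaking bond?

A: C2-B1 goes from 1.65 Å in the first minimum to 2.01 Å at the saddle. On the breaking bond at the saddle point the forecaster named 1.92 Å, which is 0.09 Å too short. The angle Pd6-C2-B1 is 86° in the first minimum and 77° in the transition structure.

B: What did that method learn from?

A: The potential imitates ωB97M-V in def2-TZVPD.

B: And the other atoms around Pd6?

A: At the transition state the four atoms on Pd6 pair off, C2 across from P5 and O3 across from C4. Pd6-C4 keeps the value 1.99 Å from start to end. Pd6-O3 runs from 2.12 Å in the first minimum to 2.15 Å at the transition state. B1-O3 is 1.56 Å in the first minimum, 1.48 Å at the saddle and 1.40 Å in the second minimum.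

B: And the energies?

A: Values are gas-phase electronic energy, counted from the starting minimum. The path makes a climb of 10.7 kcal/mol to the saddle point. The path began from a single initial conformer. The forecast of 10.0 kcal/mol for the barrier turned out 0.7 kcal/mol too low. The second minimum sits 6.9 kcal/mol below the first. The guess of -15.0 kcal/mol for the end minus the start came out 8.1 kcal/mol too low. The second minimum faces a return barrier of 17.6 kcal/mol.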